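For the reaction `O=S(=O)(c1ccccc1)[N:6]=[N+:7]=[N-:9].N#CC[CH:5]=[CH2:4]>>N#CC[C@@H:5]1[N:9]=[N:7][N:6](S(=O)(=O)c2ccccc2)[CH2:4]1`, which bonds change, and how far, and which way, is its barrier corrected, with what margin for a further reaction of the same class?

The ring of atoms in which the bonds change holds five atoms at the saddle point: N6, N7, N9, C5 and C4. As drawn, from left to right, this step is a 1,3-dipolar cycloaddition of an azide to an alkene.

The azide is benzenesulfonyl azide. A phenyl ring stands on a sulfur atom, and that sulfur carries two oxygen atoms and N6. N6 is joined to N7, and N7 to the end atom N9. N7 is drawn with a formal positive charge and N9 with a formal negative charge. The alkene has its carbon-carbon double bond between C4 and C5. C4 is a methylene end with two hydrogens. C5 carries one hydrogen and a cyanomethyl group, a methylene joined to a cyano group. The cyano group, the sulfonyl group and the phenyl ring are drawn unchanged on both sides of the reaction.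

Two bonds form. N6-C4 is a new bond, joining the nitrogen that bears the sulfonyl group to the methylene end of the alkene. N9-C5 is the other new bond, joining the end nitrogen of the azide to the substituted carbon of the alkene. N6-N7 drops to a single bond, and C4-C5 drops to a single bond. No bond is drawn as broken, and every atom of both reactants stands in the product.

The product is one neutral ring, closed by N6-C4 and N9-C5, with a double bond drawn between N7 and N9. N6 now bears the sulfonyl group, N7 and C4, and C5 is a drawn stereocentre with its hydrogen and its cyanomethyl group.

Both barriers count from the separated molecules, at B3LYP-D3(BJ)/def2-SVP in the gas phase, with geometries and harmonic frequencies of that level; in this class two molecules meet at the saddle point. Vibrations keep half a quantum each even at absolute zero: the zero-point energy; its change on the way to the saddle point goes into the barrier. In electronic energy 11.3 kcal/mol, with zero-point energy 12.4 kcal/mol: this reaction's correction comes to +1.1 kcal/mol. Over 470 counted reactions of the class: a median of +1.1 kcal/mol, +0.9 kcal/mol to +1.4 kcal/mol for four in five. For a further reaction of the class: its electronic barrier plus 1.1 kcal/mol, margin 0.3 kcal/mol: enough in at least four of five counted reactions. For this reaction the sum is 12.4 kcal/mol, the computed barrier 12.4 kcal/mol: a gap of 0.0 kcal/mol, inside the margin. This step's electronic barrier is better taken from ωB97M-V/def2-TZVP, which on the same geometries gives 18.3 kcal/mol.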